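`CC(=O)[C:1]#[N+:6][N-:3]C.c1csc([CH:5]=[O:4])c1`

Take the bonds C1-O4 and N3-C5: where do you find them? You find them on the product side of this reaction: `CC(=O)[C:1]#[N+:6][N-:3]C.c1csc([CH:5]=[O:4])c1>>CC(=O)[C:1]1=[N:6][N:3](C)[C@H:5](c2cccs2)[O:4]1`. The step drawn here, read from left to right, is a 1,3-dipolar cycloaddition of a nitrile imine to a carbonyl group.

What stands on the left? One molecule is the nitrile imine `C[N-:3][N+:6]#[C:1]C(C)=O`. Its C1 carries an acetyl group and is triple-bonded to N6; N6 bears a formal positive charge and is bonded to N3, which bears a formal negative charge and a methyl group. The partner is `[O:4]=[CH:5]c1cccs1`, an aldehyde on a thiophene ring: C5 bears one hydrogen and that ring, and O4 is the carbonyl oxygen. And on the right? You have one neutral molecule, `CC(=O)[C:1]1=[N:6][N:3](C)[C@H:5](c2cccs2)[O:4]1`, with a five-membered ring made up of C1, N6, N3, C5 and O4. What is new? C1-O4 joins the acetyl-bearing carbon to the carbonyl oxygen, and N3-C5 joins the methyl-bearing nitrogen to the carbonyl carbon. What is gone? The triple bond C1-N6 is a double bond on the product side, O4-C5 drops to a single bond, and the formal charges on N6 and N3 have disappeared. What does C5 look like now? It is a stereocentre, drawn as one configuration, bearing its hydrogen, the thiophene ring, N3 and O4.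

A reaction energy is the difference between the separate, relaxed molecules of the two sides; only the level of the energy changes: the geometries are those of B3LYP-D3(BJ)/def2-SVP; the energies are electronic, in the gas phase. The reaction energy of this step is -39.0 kcal/mol at B3LYP/def2-SVP, -45.7 kcal/mol at B3LYP-D3(BJ)/def2-SVP; that is a shift of -6.7 kcal/mol. Within the class, over 67 counted steps, the median shift is -6.0 kcal/mol, with eight of ten between -8.0 kcal/mol and -4.3 kcal/mol; this step, one of those counted, lies inside that span. With a further step of this class in hand, the reaction energy at B3LYP-D3(BJ)/def2-SVP is estimated as the one at B3LYP/def2-SVP less 6.0 kcal/mol, with a margin of 2.0 kcal/mol, as far as that span reaches from the median; that margin is on the change of level alone. This step by the rule: -39.0 kcal/mol less 6.0 kcal/mol comes to -45.0 kcal/mol, against -45.7 kcal/mol at B3LYP-D3(BJ)/def2-SVP; 0.7 kcal/mol apart, inside the margin.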